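What has to be made and broken to get from one side to the other of `CO[c:9]1[cH:4][cH:7]o[cH:5]1.COC(=O)[CH:8]=[O:2]>>COC(=O)[C@@H:8]1[C@@H:5]2O[C@@H:7]([CH:4]=[C:9]2OC)[O:2]1`?

As drawn, from left to right, this step is a hetero-Diels-Alder reaction of a diene with a heterodienophile.

Two bonds have to be made: C5-C8 and C7-O2. On the left, C5 and C8 stand in separate molecules, and so do C7 and O2. Take that side one molecule at a time. The diene is a furan ring with a methoxy group at C9. In that ring, C5 and C9 share a double bond, a single bond joins C9 to C4, C4 and C7 share the other double bond, and the ring oxygen links C7 and C5. C5 and C7, the ends of the diene, each carry one hydrogen. The heterodienophile is an aldehyde: its carbon C8 bears one hydrogen and a methoxycarbonyl group, and O2 is double-bonded to C8. On the right stands one molecule. C8-O2 drops to a single bond, as do C5-C9 and C4-C7, and C9-C4 rises to a double bond. A new six-membered ring runs through C5, C8, O2, C7, C4 and C9, and the furan oxygen bridges C5 and C7 across it. C7 now carries two oxygens, the furan oxygen and O2.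

Reaction energies are differences between the separate, relaxed molecules of the two sides; both levels are run on one set of geometries, from B3LYP-D3(BJ)/def2-SVP; electronic energies in the gas phase are used throughout. At B3LYP-D3(BJ)/def2-SVP this step's reaction energy is -4.2 kcal/mol; at B3LYP-D3(BJ)/def2-TZVP it is -0.4 kcal/mol; the shift is +3.8 kcal/mol. Over 648 counted steps of this class, shifts run from +4.2 kcal/mol to +7.8 kcal/mol in eight cases of ten, with a median of +6.6 kcal/mol; this step is among those counted and lies under that span. With a further step of this class in hand, its reaction energy at B3LYP-D3(BJ)/def2-SVP plus 6.6 kcal/mol stands for the one at B3LYP-D3(BJ)/def2-TZVP, with a margin of 2.4 kcal/mol (how far the span above reaches from its median); the margin is on the shift between the two levels alone, not on how accurate either level is. On this step: -4.2 kcal/mol plus 6.6 kcal/mol gives 2.4 kcal/mol; the value computed at B3LYP-D3(BJ)/def2-TZVP is -0.4 kcal/mol; 2.8 kcal/mol apart, outside the margin. This step's reaction energy is better taken from ωB97M-V/def2-TZVP, which on the same geometries gives -9.2 kcal/mol.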